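`CC[C:5]1=[CH:2][CH2:4][S:7](=O)(=O)[C@H:6]1c1ccccc1`

Let us start with what we can read off the board. We have a five-membered ring, and S7 sits in it carrying two oxygens, with C4 and C6 as its two carbon neighbours. C4 is a plain methylene end. C6 carries one hydrogen and a phenyl group, and it is the stereocentre of the ring. C5, beside C6, carries an ethyl group and is joined by the ring double bond to C2, which carries one hydrogen and leads on to C4. With its labels, one starting structure is `CC[C:5]1=[CH:2][CH2:4][S:7](=O)(=O)[C@H:6]1c1ccccc1` and the other is `CC[C:5]1=[CH:2][CH2:4][S:7](=O)(=O)[C@@H:6]1c1ccccc1`; the two drawings differ only in the hand of C6. They are mirror images, and either enantiomer can take either of the paths that follow.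

Now the fork. On each path C4-S7 breaks and C6-S7 breaks, and sulfur dioxide leaves. C4-C2 rises to a double bond, C5-C6 rises to a double bond, and C2-C5 drops to a single bond. The bonds are the same on both paths, and the paths go by the name of the new alkene at C5-C6. On the E-alkene path the step is `CC[C:5]1=[CH:2][CH2:4][S:7](=O)(=O)[C@H:6]1c1ccccc1>>CC/[C:5]([CH:2]=[CH2:4])=[CH:6]\c1ccccc1.O=[S:7]=O`, and on the Z-alkene path it is `CC[C:5]1=[CH:2][CH2:4][S:7](=O)(=O)[C@@H:6]1c1ccccc1>>CC/[C:5]([CH:2]=[CH2:4])=[CH:6]/c1ccccc1.O=[S:7]=O`. In the E-alkene product the phenyl group stands trans to the vinyl group across C5-C6, and in the Z-alkene product it stands cis to it.

What should separate the two paths? The forecaster reasoned that the phenyl group on C6 would have to swing either outward or inward as the ring opens. On the E-alkene path it expected the outward swing, with the phenyl ring lying flat and starting to conjugate with the emerging double bond. On the Z-alkene path the phenyl group would turn into the interior of the forming diene and would run into the hydrogens on C4. It would also have to twist out of plane, and that twist would lose conjugation. The forecaster expected that the E-alkene path would have the lower barrier. It also guessed a figure for the gap between the two.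

The level is ωB97M-V/def2-TZVP//B3LYP-D3(BJ)/def2-SVP in the gas phase and the energies are given in electronic energy, unless something else is named; a barrier is counted from the reactant at its lowest located minimum. The blind forecast that the E-alkene path would have the lower barrier holds: the barrier in electronic energy above the reactant at its lowest located minimum at ωB97M-V/def2-TZVP//B3LYP-D3(BJ)/def2-SVP in the gas phase on the E-alkene path, 32.8 kcal/mol, is lower than that on the Z-alkene path, 36.4 kcal/mol. On the size of the separation, the blind forecast of 3.0 kcal/mol for the gap by which the E-alkene path would lie below the other, both barriers taken in electronic energy above the reactant at its lowest located minimum at ωB97M-V/def2-TZVP//B3LYP-D3(BJ)/def2-SVP in the gas phase, came out 0.6 kcal/mol too small, which counts as a hit. The barrier in electronic energy above the reactant at its lowest located minimum at ωB97M-V/def2-TZVP//B3LYP-D3(BJ)/def2-SVP in the gas phase of the E-alkene path lies 3.6 kcal/mol below that of the Z-alkene path, and the E-alkene path is favoured over the Z-alkene path, of the paths computed. On the board beside these we write a second pair: the barrier in electronic energy above the reactant at its lowest located minimum at B3LYP-D3(BJ)/def2-SVP in the gas phase on the Z-alkene path, 20.7 kcal/mol, is higher than that on the E-alkene path, 19.3 kcal/mol.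

Now the product side of the step, with each diene and sulfur dioxide apart. The reaction energy in electronic energy between the separate, relaxed molecules of the two sides at ωB97M-V/def2-TZVP//B3LYP-D3(BJ)/def2-SVP in the gas phase on the Z-alkene path, 19.3 kcal/mol, and that on the E-alkene path, 18.8 kcal/mol, are about the same.

We go on to the saddle points themselves. Bond orders are Wiberg bond orders in the IAO basis, at B3LYP-D3(BJ)/def2-SVP. The transition state is central in both paths, and the mean share of their change in bond order that the two breaking bonds have made at the Z-alkene transition state, 58%, and that at the E-alkene transition state, 54%, are about the same.

Now we look at the two carbon-sulfur distances on the E-alkene path, where the optimised structure has 2.32 Å for C4-S7 and 2.26 Å for C6-S7 at the E-alkene transition state. C4-S7 and C6-S7 are about equally far along at the E-alkene transition state, and the structure has a synchronicity of 0.98 at the E-alkene transition state. On the Z-alkene path the saddle point has 2.29 Å for C4-S7 and 2.43 Å for C6-S7 at the Z-alkene transition state, and we write down a synchronicity of 0.90 at the Z-alkene transition state beside it. Set side by side, the synchronicity at the E-alkene transition state, 0.98, is larger than that at the Z-alkene transition state, 0.90. We then put the bond to the carbon that carries the phenyl group on one path beside the same bond on the other: C6-S7 at the E-alkene transition state, 2.26 Å, is shorter than that bond at the Z-alkene transition state, 2.43 Å.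

Does the barrier go with the C6-S7 distance at the transition state in this pair?

In this pair the lower barrier in electronic energy above the reactant at its lowest located minimum at ωB97M-V/def2-TZVP//B3LYP-D3(BJ)/def2-SVP in the gas phase goes with the shorter C6-S7 distance at the transition state.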